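`C[N:8](C)CC1CC1.C[CH2:9][F:6]`

Let us start with what is on the board. N8 carries two methyl groups and a cyclopropylmethyl group. C9 is a methylene carbon that bears a methyl group and F6. We write the step as `C[N:8](C)CC1CC1.C[CH2:9][F:6]>>C[N+:8](C)(CC1CC1)[CH2:9]C.[F-:6]`. Reading the two sides, N8-C9 forms and C9-F6 breaks in the same step. On the right N8 carries a formal positive charge, and F6 stands alone as the fluoride anion.

As drawn, from left to right, this step is a Menshutkin reaction (an amine with an alkyl halide).

Before we look at any result, let us follow the reasoning of a forecaster who had only these structures. The forecaster pictured N8 attacking C9 from the backside with F6 leaving on the opposite side, and it concluded that the path should pass through one transition state in a single stage with no intermediate. The forecaster reasoned that fluoride would be a poor leaving group and that the carbon-fluorine bond would need considerable stretching. The forecaster thought that separating charge from neutral partners would cost energy, so the barrier should be high. The forecaster expected a late transition state because the leaving group would be poor and the far side would be a charge-separated pair. The forecaster argued that breaking the carbon-fluorine bond would be the reluctant part, so N8-C9 should change before C9-F6.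

We now turn to the calculation, and we need its terms on the board. Unless something else is named, an energy here is an electronic energy at B3LYP-D3(BJ)/ma-def2-SVP (with p functions on hydrogen) in a conductor-like polarizable continuum model of acetonitrile, and a barrier is counted from the complex of the two partners; the geometries were optimised in that medium too. The charges are IAO charges and the bond orders are of Wiberg's kind, in the IAO basis.

We keep our eyes on N8-C9 and C9-F6 as we walk along the path. At 27% of the stretch of the path in which the bonds change the electronic energy at B3LYP-D3(BJ)/ma-def2-SVP (with p functions on hydrogen) in a conductor-like polarizable continuum model of acetonitrile is 16.9 kcal/mol above the complex of the two partners, with N8-C9 at 2.32 Å (bond order 0.19), C9-F6 at 1.73 Å (0.56).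

Where does the transition state lie? The transition state lies at 46% of the stretch of the path in which the bonds change. As for its position, the blind forecast that the transition state would be late does not hold: the two forming and breaking bonds have made 49% of their change in bond order at the transition state, on average: by that measure (under 40% early, over 60% late) it is central; where it lies on the way, in per cent of the stretch, is another measure.

How high is that saddle point? For the climb the calculation offers a barrier in electronic energy above the complex of the two partners at ωB97M-V/def2-TZVP//B3LYP-D3(BJ)/ma-def2-SVP (with p functions on hydrogen) in a conductor-like polarizable continuum model of acetonitrile that comes to 26.7 kcal/mol. On the path itself we have a barrier in electronic energy above the complex of the two partners at B3LYP-D3(BJ)/ma-def2-SVP (with p functions on hydrogen) in a conductor-like polarizable continuum model of acetonitrile that comes to 20.5 kcal/mol. The blind forecast of 30.0 kcal/mol for the barrier in electronic energy above the complex of the two partners at B3LYP-D3(BJ)/ma-def2-SVP (with p functions on hydrogen) in a conductor-like polarizable continuum model of acetonitrile lies 9.5 kcal/mol over the calculated value.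

Do the two bonds change in a single sweep or in separate stretches? The blind forecast that the path would run in one stage holds: along the path the bonds change in one stage.

Which of N8-C9 and C9-F6 moves first? The forecast that N8-C9 would change before C9-F6 along the path has the numbers leaning against it: the bond orders on either side of the transition state put C9-F6 ahead, though not by enough on every measure for a firm call.

On the other side of the transition state we keep watching C9 and its neighbours N8 and F6. At 75% of the stretch of the path in which the bonds change the electronic energy at B3LYP-D3(BJ)/ma-def2-SVP (with p functions on hydrogen) in a conductor-like polarizable continuum model of acetonitrile is 13.5 kcal/mol above the complex of the two partners, with N8-C9 at 1.87 Å (bond order 0.67), C9-F6 at 2.20 Å (0.12).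

The point at 75% of that stretch is not the path's end: its energy stands 23.6 kcal/mol above the minimum at the product end of the path. The calculation gives a -10.1 kcal/mol reaction energy in electronic energy between the minima at the two ends of the path at B3LYP-D3(BJ)/ma-def2-SVP (with p functions on hydrogen) in a conductor-like polarizable continuum model of acetonitrile.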